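In `C[C:1]1=[CH:9][CH2:3][CH:5]=[C:4](c2cc(F)cc(F)c2)[CH2:6]1>>C[c:1]1[cH:9][cH:3][cH:5][c:4](-c2cc(F)cc(F)c2)[cH:6]1.[H][H]`, the bond H3-H6 has to be made, and the bonds H3-C3 and C6-H6 have to be broken.

The step drawn here, read from left to right, is a loss of dihydrogen from a cyclohexa-1,4-diene to an arene.

What is the reactant? It is a ring of six carbon atoms, which run in the sequence C1, C9, C3, C5, C4, C6. Double bonds are drawn at C9-C1 and C4-C5. C3 and C6 are the two ring methylene carbons, each with two hydrogens: H3 is one of the pair on C3, and H6 is one of the pair on C6.

What sits at the ring atoms? C1 carries a methyl group and C9 one hydrogen. C4 carries a difluorophenyl ring, with its two fluorines meta to the bond that joins it to C4, and C5 carries one hydrogen. C6 lies between the two substituted carbons, C1 and C4. C3 lies between C9 and C5.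

Where do the two departing hydrogens start? C3 and C6 stand opposite each other in the ring, with two atoms between them on either path: C9 and C1 on one, C5 and C4 on the other.

What becomes of the ring bonds? C3-C9, C3-C5, C1-C6 and C6-C4, all drawn single in the reactant, gain double-bond character. The bond order of C9-C1 and of C4-C5 goes down. No ring bond breaks.

What is new in the products? There is a free molecule of dihydrogen, made of H3 and H6, and an arene ring in which C3 and C6 each bear one hydrogen.

Barriers from the reactant at its lowest located minimum, in electronic energy, in the gas phase, on geometries optimised at B3LYP-D3(BJ)/def2-SVP.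

-1.1 kcal/mol: by so much this step's barrier moves from M06-2X/def2-TZVP, 51.1 kcal/mol, to ωB97M-V/def2-TZVP, 50.0 kcal/mol. The 73 steps of its class computed alike show -0.7 kcal/mol in the median for that change, eight of ten between -0.9 kcal/mol and -0.4 kcal/mol: this step lies under the lower end of that span. A next step of this class computed alike: its barrier at M06-2X/def2-TZVP plus the class's median, give or take 0.3 kcal/mol, is what to expect at ωB97M-V/def2-TZVP: it held in eight of ten or more of these steps. For this step the sum is 50.4 kcal/mol and the barrier at ωB97M-V/def2-TZVP 50.0 kcal/mol: 0.4 kcal/mol apart, outside the allowance.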